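In `CC(=O)O[C:9]1=[CH:7][CH2:1]O[CH2:5]1>>CC(=O)O[c:9]1[cH:7][cH:1]o[cH:5]1.[H][H]`, H1-H5 forms. H1-C1 and C5-H5 break. As drawn, from left to right, this step is a loss of dihydrogen from a five-membered ring (a 1,4-elimination across the ring). The reactant `CC(=O)O[C:9]1=[CH:7][CH2:1]O[CH2:5]1` is an enol acetate built on a five-membered ring of four carbons and one oxygen. Going round that ring, the ring oxygen is bonded to C1 and to C5, C1 is bonded to C7, C5 is bonded to C9, and C7 and C9 share the one ring double bond. C1 and C5 are methylene carbons, each bearing two hydrogens: H1 and an unnamed hydrogen on C1, H5 and an unnamed hydrogen on C5. C7 bears one hydrogen. C9 bears no hydrogen; its substituent is the acetoxy group, attached through the ester oxygen. C5 therefore stands next to the alkene carbon that carries the acetoxy group, and C1 stands next to the alkene carbon that carries hydrogen, so the two carbons that give up a hydrogen differ as drawn. H1 and H5 start on these two separate carbons and depart as one molecule, `[H][H]`. The product `CC(=O)O[c:9]1[cH:7][cH:1]o[cH:5]1` is a furan carrying the acetoxy group on C9: C1-C7 rises to a double bond, C9-C5 rises to a double bond, C7-C9 drops to a single bond, and C1 and C5 each bear one hydrogen. Counted from the reactant at its lowest located minimum: electronic energies, gas phase, geometries from B3LYP-D3(BJ)/def2-SVP throughout. From B3LYP/def2-SVP to B3LYP-D3(BJ)/def2-SVP this step's barrier goes from 54.1 kcal/mol to 52.8 kcal/mol: by -1.3 kcal/mol. That move has a median of -1.5 kcal/mol in its class (149 steps computed alike) and runs from -2.1 kcal/mol to -0.9 kcal/mol in eight of ten: this step lies inside that span. For a next step of this class computed alike: add the class's median to the barrier at B3LYP/def2-SVP and allow for 0.6 kcal/mol: so near the sum came to the barrier at B3LYP-D3(BJ)/def2-SVP in eight of ten or more of these steps. Tried on this step: 52.6 kcal/mol expected, 52.8 kcal/mol found at B3LYP-D3(BJ)/def2-SVP: off by 0.2 kcal/mol, inside the allowance.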